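The bond to make and the bond to break stand in `C/[CH:1]=[CH:5]/[CH2:7][N+:3](C)(C)[O-:2]>>C[C@@H:1]([CH:5]=[CH2:7])[O:2][N:3](C)C`: C1-O2 forms and C7-N3 breaks. The step drawn here, read from left to right, is a [2,3]-Meisenheimer rearrangement of an allylic amine oxide. The amine oxide on the left carries a formal plus charge on N3 and a formal minus charge on O2. Besides O2, N3 holds two methyl groups and C7. C7 is a methylene carbon joined to C5, and C5 and C1 share a trans double bond, with a methyl group on C1. On the right stands a hydroxylamine derivative with no formal charges, in which O2 joins N3 to C1. N3, with C7 gone, is bound to two methyl groups and O2. C1-C5 drops to a single bond, and C5-C7 rises to a double bond. C7 ends as a methylene end bound to C5 alone. C1 now bears a hydrogen, a methyl group, O2 and C5, four different partners, and it is a stereocentre, drawn as one configuration. One set of geometries, optimised at B3LYP-D3(BJ)/def2-SVP, serves both levels; the comparison is of electronic energies in the gas phase; each reaction energy is taken between the reactant and the product, each at its lowest located minimum. The reaction energy of this step is -15.5 kcal/mol at B3LYP-D3(BJ)/def2-SVP, -12.3 kcal/mol at ωB97M-V/def2-TZVP, a shift of +3.2 kcal/mol. Among the 91 steps counted for this class, the shift has its median at +3.3 kcal/mol; +1.3 kcal/mol to +4.1 kcal/mol holds eight of ten; among those counted, this step lies inside that span. For a further step of this class, its reaction energy at B3LYP-D3(BJ)/def2-SVP plus 3.3 kcal/mol stands for the one at ωB97M-V/def2-TZVP, allowing 2.0 kcal/mol, that span's farthest reach from its median; that margin is on the change of level alone; 2.0 kcal/mol of margin on a median of 3.3 kcal/mol is more than half: what carries to a further step is the direction of the shift more than its size. On this step: -15.5 kcal/mol plus 3.3 kcal/mol gives -12.2 kcal/mol; the value computed at ωB97M-V/def2-TZVP is -12.3 kcal/mol, a gap of 0.1 kcal/mol, inside the margin; the rule aside, 3.2 kcal/mol separates the value at B3LYP-D3(BJ)/def2-SVP from the value at ωB97M-V/def2-TZVP.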